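In `C[N-:3][N+:4]#[C:2]C(F)(F)F` the carbon end C2 carries a trifluoromethyl group and the nitrogen end N3 carries a methyl group, with N4 standing between the two. In `O=[N+]([O-])[CH:1]=[CH2:8]` the nitro group sits on C1, while C8 is an unsubstituted methylene end. In the step C2-C1 forms and N3-C8 forms, so a ring closes, and the product `CN1C[C@@H]([N+](=O)[O-])C(C(F)(F)F)=N1` holds the nitro-bearing carbon next to the carbon that bears the trifluoromethyl group. The reacting atoms form a ring of five atoms at the transition state.

The forecaster reasoned that the three-atom partner is a highly reactive species and that its filled orbital would donate into the empty orbital of the alkene. It reasoned that the nitro group makes this donation favourable. The trifluoromethyl group was thought to take away some donor ability, so the barrier was expected to stay clear of vanishing. For the reaction energy the forecaster argued that two pi bonds become two sigma bonds and that the three-atom partner would shed its own destabilisation on ring closure. The two substituents were expected to change this energy hardly at all.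

How high the saddle point lies depends on the convention chosen: energies are given in electronic energy at ωB97M-V/def2-TZVP//B3LYP-D3(BJ)/def2-SVP in the gas phase, unless something else is named, and a barrier is counted from the separated molecules. In that convention the calculation finds a 2.5 kcal/mol barrier in electronic energy above the separated molecules at ωB97M-V/def2-TZVP//B3LYP-D3(BJ)/def2-SVP in the gas phase. As to this height, the blind forecast of 9.0 kcal/mol for the barrier in electronic energy above the separated molecules at ωB97M-V/def2-TZVP//B3LYP-D3(BJ)/def2-SVP in the gas phase was 6.5 kcal/mol too high. The product side is described by a reaction energy of -71.1 kcal/mol in electronic energy between the separate, relaxed molecules of the two sides at ωB97M-V/def2-TZVP//B3LYP-D3(BJ)/def2-SVP in the gas phase. The blind forecast of -52.0 kcal/mol for the reaction energy in electronic energy between the separate, relaxed molecules of the two sides at ωB97M-V/def2-TZVP//B3LYP-D3(BJ)/def2-SVP in the gas phase was 19.1 kcal/mol too high.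

The same saddle point can be quoted in other kinds of energy. With the vibrational ground level included, going from electronic energy to electronic energy with zero-point energy at B3LYP-D3(BJ)/def2-SVP in the gas phase raises the barrier, counted from the separated molecules, by 1.2 kcal/mol. For the thermal step, going from electronic energy to enthalpy at B3LYP-D3(BJ)/def2-SVP in the gas phase moves the barrier, counted from the separated molecules, by 0.7 kcal/mol, which counts as about the same. The optimised structures and their frequencies then yield a 15.9 kcal/mol barrier in free energy (harmonic, 1 atm) above the separated molecules at ωB97M-V/def2-TZVP//B3LYP-D3(BJ)/def2-SVP in the gas phase. With the low modes treated after Grimme, the result is a 16.9 kcal/mol barrier in free energy (low modes after Grimme, 1 atm) above the separated molecules at ωB97M-V/def2-TZVP//B3LYP-D3(BJ)/def2-SVP in the gas phase. The standard state of a free energy for dissolved species fixes every species at unit molar concentration in place of the unit pressure used for a gas. In the harmonic treatment this convention corresponds to a 14.0 kcal/mol barrier in free energy (harmonic, 1 M) above the separated molecules at ωB97M-V/def2-TZVP//B3LYP-D3(BJ)/def2-SVP in the gas phase. Both changes applied to the one saddle point leave a 15.0 kcal/mol barrier in free energy (low modes after Grimme, 1 M) above the separated molecules at ωB97M-V/def2-TZVP//B3LYP-D3(BJ)/def2-SVP in the gas phase.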